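`CC[C@H]1[C@H]([N+](=O)[O-])[C@@:4]2(C)[N:6]=[CH:5][C@@H:2]1[N:3]=[N:1]2`

Let us put the bonds on the board. C4-N1 and N3-C2 have to break, and no bond has to be made between atoms that are apart. Four more bonds then change in the drawn structures. C4-N6 and C2-C5 each rise to a double bond, and C5-N6 drops to a single bond. N1-N3 rises to a triple bond and leaves as `[N:3]#[N:1]`.

We start from `CC[C@@H]1[C@@H:2]2[CH:5]=[N:6][C@@:4](C)([N:1]=[N:3]2)[C@H]1[N+](=O)[O-]`. Its bridgeheads are C4, which carries the methyl group, and C2. Three bridges join them: the pair N1 and N3, the pair N6 and C5, and the two carbons that bear the nitro and ethyl groups. What stays behind is `CC[C@@H]1C=CN=C(C)[C@H]1[N+](=O)[O-]`, a ring of six atoms.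

The saddle point and the minima on both sides are optimised at B3LYP-D3(BJ)/def2-SVP in the gas phase, and every other level here is a single point on those structures. What, then, is open? How high is the saddle point above the reactant? What is the energy between the two sides? How far do these numbers differ from level to level?

Energies are given in electronic energy at B3LYP-D3(BJ)/def2-SVP in the gas phase, unless something else is named, and a barrier is counted from the reactant at its lowest located minimum. On that footing the step shows a barrier in electronic energy above the reactant at its lowest located minimum at B3LYP-D3(BJ)/def2-SVP in the gas phase that comes to 6.4 kcal/mol. Its overall energy change is a reaction energy of -32.4 kcal/mol in electronic energy between the separate, relaxed molecules of the two sides at B3LYP-D3(BJ)/def2-SVP in the gas phase.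

We turn to the other levels, starting with a pair that has another basis set. What does the saddle point come to with the first of the pair? The calculation gives a barrier in electronic energy above the reactant at its lowest located minimum at B3LYP-D3(BJ)/6-31G(d)//B3LYP-D3(BJ)/def2-SVP in the gas phase that comes to 6.3 kcal/mol. For the overall step we have a reaction energy of -30.3 kcal/mol in electronic energy between the separate, relaxed molecules of the two sides at B3LYP-D3(BJ)/6-31G(d)//B3LYP-D3(BJ)/def2-SVP in the gas phase. Set against B3LYP-D3(BJ)/def2-SVP, B3LYP-D3(BJ)/6-31G(d)//B3LYP-D3(BJ)/def2-SVP moves the barrier, counted from the reactant at its lowest located minimum, by 0.1 kcal/mol, which counts as about the same, both in electronic energy in the gas phase.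

Now the second of the pair. Here the step carries a barrier in electronic energy above the reactant at its lowest located minimum at B3LYP-D3(BJ)/def2-TZVP//B3LYP-D3(BJ)/def2-SVP in the gas phase that comes to 5.3 kcal/mol. The overall change comes out as a reaction energy of -38.1 kcal/mol in electronic energy between the separate, relaxed molecules of the two sides at B3LYP-D3(BJ)/def2-TZVP//B3LYP-D3(BJ)/def2-SVP in the gas phase. Set against B3LYP-D3(BJ)/def2-SVP, B3LYP-D3(BJ)/def2-TZVP//B3LYP-D3(BJ)/def2-SVP lowers the barrier, counted from the reactant at its lowest located minimum, by 1.1 kcal/mol, both in electronic energy in the gas phase.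

Two levels remain, each with a functional of its own. What do they give on these structures? We write down a barrier in electronic energy above the reactant at its lowest located minimum at M06-2X/6-31G(d)//B3LYP-D3(BJ)/def2-SVP in the gas phase that comes to 9.1 kcal/mol. Beside it goes a reaction energy of -30.3 kcal/mol in electronic energy between the separate, relaxed molecules of the two sides at M06-2X/6-31G(d)//B3LYP-D3(BJ)/def2-SVP in the gas phase. Set against B3LYP-D3(BJ)/def2-SVP, M06-2X/6-31G(d)//B3LYP-D3(BJ)/def2-SVP raises the barrier, counted from the reactant at its lowest located minimum, by 2.7 kcal/mol, both in electronic energy in the gas phase.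

One level is left on the board. For it we note a barrier in electronic energy above the reactant at its lowest located minimum at ωB97X-D/6-311+G(d,p)//B3LYP-D3(BJ)/def2-SVP in the gas phase that comes to 10.3 kcal/mol. Next to that stands a reaction energy of -33.7 kcal/mol in electronic energy between the separate, relaxed molecules of the two sides at ωB97X-D/6-311+G(d,p)//B3LYP-D3(BJ)/def2-SVP in the gas phase. Set against B3LYP-D3(BJ)/def2-SVP, ωB97X-D/6-311+G(d,p)//B3LYP-D3(BJ)/def2-SVP raises the barrier, counted from the reactant at its lowest located minimum, by 3.9 kcal/mol, both in electronic energy in the gas phase.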